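Student: which way round does `CC(C)=[N+]=[N-]` add to `C=C(C)CO`, and what does each way involve?

Tutor: Start with the drawn structures. In `C[C:5](C)=[N+:2]=[N-:1]` the terminal carbon C5 carries two methyl groups and is bonded to N2, and N2 is bonded to the terminal nitrogen N1, which carries no group. In `C[C:7](CO)=[CH2:3]` the double bond joins C7, which carries a methyl group and a hydroxymethyl group, to C3, a bare methylene end.

The two ends C5 and N1 must bond to the two ends of that double bond, and there are two ways of pairing them. On the path named substituted carbon at nitrogen, C5-C3 forms and N1-C7 forms, and the ring closes to `C[C:5]1(C)[CH2:3][C@:7](C)(CO)[N:1]=[N:2]1`. On the path named substituted carbon at carbon, C5-C7 forms and N1-C3 forms, and the ring closes to `C[C:5]1(C)[N:2]=[N:1][CH2:3][C@:7]1(C)CO`. On either path C5-N2 drops to a single bond, and C3-C7 drops to a single bond. Each product holds a ring of five atoms: C5, N2, N1, C3 and C7.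

Here is what a forecaster made of the structures alone. The forecaster reasoned that neither group on C7 would polarise the alkene strongly. It reasoned that C5 would go to the less substituted end C3 and that N1 would take C7. The forecaster pictured C5-C7 as a bond between two fully substituted carbons. It thought that the groups on C7 would press against the methyl groups on C5 during the approach. The forecaster argued that the small atom N1 would bring nothing of that kind to C7. The forecaster expected that the substituted carbon at nitrogen path would have the clearly lower barrier, and it judged that the cost of joining two such carbons would be the main term.

Unless something else is named, an energy here is an electronic energy at ωB97M-V/def2-TZVP on geometries from B3LYP-D3(BJ)/def2-SVP in the gas phase, and a barrier is counted from the separated molecules. The blind forecast that the substituted carbon at nitrogen path would have the lower barrier holds: the barrier in electronic energy above the separated molecules at ωB97M-V/def2-TZVP//B3LYP-D3(BJ)/def2-SVP in the gas phase on the substituted carbon at carbon path, 16.5 kcal/mol, is higher than that on the substituted carbon at nitrogen path, 11.4 kcal/mol. On the size of the gap, the blind forecast of 5.0 kcal/mol for the gap by which the substituted carbon at nitrogen path would lie below the other, both barriers taken in electronic energy above the separated molecules at ωB97M-V/def2-TZVP//B3LYP-D3(BJ)/def2-SVP in the gas phase, came out 0.1 kcal/mol too small, which counts as a hit.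

Now, what do the two transition states look like? Bond orders are Wiberg bond orders in the IAO basis, at B3LYP-D3(BJ)/def2-SVP. Following the fork to its saddle points, the calculation finds 2.23 Å for C5-C3 and 2.37 Å for N1-C7 at the transition state of the substituted carbon at nitrogen path. There, the two forming bonds have made 31% of their change in bond order on average.

The other branch has 2.34 Å for C5-C7 and 2.17 Å for N1-C3 at the transition state of the substituted carbon at carbon path. There, the two forming bonds have made 35% of their change in bond order on average. At the transition state of the substituted carbon at carbon path, N1-C3 and C5-C7 are about equally far along. At this saddle point the reacting atoms form a ring of five atoms.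

Now set the two paths side by side. The substituted carbon at nitrogen path is favoured over the substituted carbon at carbon path, of the paths computed. Put as a gap, the barrier in electronic energy above the separated molecules at ωB97M-V/def2-TZVP//B3LYP-D3(BJ)/def2-SVP in the gas phase of the substituted carbon at carbon path lies 5.1 kcal/mol above that of the substituted carbon at nitrogen path.

What sets the two saddle points apart? Take the balance between the forming bonds: the synchronicity at the transition state of the substituted carbon at nitrogen path, 0.87, is smaller than that at the transition state of the substituted carbon at carbon path, 1.00. And how far have those bonds come? The mean share of their change in bond order that the two forming bonds have made at the transition state of the substituted carbon at nitrogen path, 31%, and that at the transition state of the substituted carbon at carbon path, 35%, are about the same. As for the place on the path, the transition state is early in both paths.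

Next, the products of the two ways of pairing the atoms: the reaction energy in electronic energy between the separate, relaxed molecules of the two sides at ωB97M-V/def2-TZVP//B3LYP-D3(BJ)/def2-SVP in the gas phase on the substituted carbon at nitrogen path, -45.9 kcal/mol, is lower than that on the substituted carbon at carbon path, -40.1 kcal/mol. Last, for the level that supplied the geometries, the barrier in electronic energy above the separated molecules at B3LYP-D3(BJ)/def2-SVP in the gas phase on the substituted carbon at nitrogen path, 7.2 kcal/mol, is lower than that on the substituted carbon at carbon path, 12.5 kcal/mol.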